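`C=[C:8](O[CH:4]=[O:2])[CH:5]=O`

Four atoms make up the ring in which the bonds of this step change at the saddle point: C8, C4, O2 and C5. The reactant `C=[C:8](O[CH:4]=[O:2])[CH:5]=O` carries two substituents on the vinylic carbon C8, a formyl group through C5 and a formate ester through an oxygen atom that links C8 to C4. The product `C=[C:8]1O[CH:4]1[O:2][CH:5]=O` is written with a three-membered ring of two carbon atoms and that linking oxygen, the exocyclic methylene group still attached.

Reading the two structures side by side gives the bond changes. C8-C4 forms and closes the small ring of the product. C5-O2 forms, so the formyl carbon ends up on what was the carbonyl oxygen of the ester. C8-C5 breaks, which releases the formyl group from the vinylic carbon. C4-O2 drops to a single bond. The formyl group thus passes from carbon to oxygen across the four reacting atoms, and the whole change is written as `C=[C:8](O[CH:4]=[O:2])[CH:5]=O>>C=[C:8]1O[CH:4]1[O:2][CH:5]=O`.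

The saddle point and the minima on either side of it were optimised at B3LYP-D3(BJ)/def2-SVP; the other levels considered are single points on those structures. Two questions remain open for a case of this kind. How high is the barrier for a formyl shift through such a ring? And by how much does the number differ when another level is applied to the same structures?

Any answer needs a convention: the level is B3LYP-D3(BJ)/def2-SVP in the gas phase and the energies are given in electronic energy, unless something else is named; a barrier is counted from the minimum at the reactant end of the path.

The shifts are taken one level at a time, beginning with the level that shares the basis set of the optimisation. In that case, going from B3LYP-D3(BJ)/def2-SVP to B3LYP/def2-SVP//B3LYP-D3(BJ)/def2-SVP, in electronic energy in the gas phase, moves the barrier, counted from the minimum at the reactant end of the path, by 0.5 kcal/mol, which counts as about the same. For the next level, going from B3LYP-D3(BJ)/def2-SVP to M06-2X/def2-TZVP//B3LYP-D3(BJ)/def2-SVP, in electronic energy in the gas phase, moves the barrier, counted from the minimum at the reactant end of the path, by 0.2 kcal/mol, which counts as about the same. For the remaining one, going from B3LYP-D3(BJ)/def2-SVP to ωB97M-V/def2-TZVP//B3LYP-D3(BJ)/def2-SVP, in electronic energy in the gas phase, moves the barrier, counted from the minimum at the reactant end of the path, by 0.1 kcal/mol, which counts as about the same. What these statements cover is this saddle point and these levels only.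

The barriers themselves come next, in the same order of levels. As computed, the barrier in electronic energy above the minimum at the reactant end of the path in the gas phase, always with the saddle point and the minima on both sides as optimised at B3LYP-D3(BJ)/def2-SVP, comes to 86.3 kcal/mol at B3LYP-D3(BJ)/def2-SVP, 85.7 kcal/mol at B3LYP/def2-SVP, 86.1 kcal/mol at M06-2X/def2-TZVP and 86.2 kcal/mol at ωB97M-V/def2-TZVP.

The reaction energies are a separate matter, counted between the two minima. The optimisation's own level yields a 31.2 kcal/mol reaction energy in electronic energy between the minima at the two ends of the path at B3LYP-D3(BJ)/def2-SVP in the gas phase. Beside it stands a 30.4 kcal/mol reaction energy in electronic energy between the minima at the two ends of the path at B3LYP/def2-SVP//B3LYP-D3(BJ)/def2-SVP in the gas phase. The third entry is a 26.9 kcal/mol reaction energy in electronic energy between the minima at the two ends of the path at M06-2X/def2-TZVP//B3LYP-D3(BJ)/def2-SVP in the gas phase. The series closes with a 28.5 kcal/mol reaction energy in electronic energy between the minima at the two ends of the path at ωB97M-V/def2-TZVP//B3LYP-D3(BJ)/def2-SVP in the gas phase.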